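Here is the step as drawn: `CC(=O)[C:2]#[N+:5][S-:9].C1CC1[C:3](C1CC1)=[O:7]>>CC(=O)[C:2]1=[N:5][S:9][C:3](C2CC2)(C2CC2)[O:7]1`. What has to be made, and what has to be given up? C2-O7 and S9-C3 are the two bonds that form. O7-C3 drops to a single bond, and C2-N5, drawn triple on the left, is drawn double on the right. On the left N5 bears a formal positive charge and S9 a formal negative one; the right side carries no formal charges. C2 holds an acetyl group and C3 holds two cyclopropyl groups. The drawn product has a five-membered ring of C2, N5, S9, C3 and O7. As drawn, from left to right, this step is a 1,3-dipolar cycloaddition of a nitrile sulfide to a carbonyl group.

Before any energy is trusted, a careful reader asks where it comes from. Which level found the structures? The saddle point and the minima on both sides were optimised at B3LYP-D3(BJ)/def2-SVP in gas phase. The two other levels here, B3LYP/6-31G(d) and M06-2X/6-311+G(d,p), are single points on those geometries.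

Three questions stay open. How high is the barrier at the level that found the saddle point? What do the two other levels give for this saddle point? And how large is the shift of each against the geometry's own level?

Energies are given in electronic energy at B3LYP-D3(BJ)/def2-SVP in the gas phase and a barrier is counted from the separated molecules, unless something else is named. The calculation gives a 4.1 kcal/mol barrier in electronic energy above the separated molecules at B3LYP-D3(BJ)/def2-SVP in the gas phase. Is that the only figure a reader needs to see? One single point brings a 14.5 kcal/mol barrier in electronic energy above the separated molecules at B3LYP/6-31G(d)//B3LYP-D3(BJ)/def2-SVP in the gas phase. The other single point comes out with an 8.7 kcal/mol barrier in electronic energy above the separated molecules at M06-2X/6-311+G(d,p)//B3LYP-D3(BJ)/def2-SVP in the gas phase.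

What of the two ends of the step, taken apart from the barrier? The step as a whole has a reaction energy of -27.7 kcal/mol in electronic energy between the separate, relaxed molecules of the two sides at B3LYP-D3(BJ)/def2-SVP in the gas phase. The single point on those minima brings a reaction energy of -17.3 kcal/mol in electronic energy between the separate, relaxed molecules of the two sides at B3LYP/6-31G(d)//B3LYP-D3(BJ)/def2-SVP in the gas phase. The remaining level comes out with a reaction energy of -32.4 kcal/mol in electronic energy between the separate, relaxed molecules of the two sides at M06-2X/6-311+G(d,p)//B3LYP-D3(BJ)/def2-SVP in the gas phase.

That leaves the third question, and the levels come in the same sequence. Set against B3LYP-D3(BJ)/def2-SVP, B3LYP/6-31G(d)//B3LYP-D3(BJ)/def2-SVP raises the barrier, counted from the separated molecules, by 10.4 kcal/mol; both barriers are in electronic energy in the gas phase. For the remaining level, set against B3LYP-D3(BJ)/def2-SVP, M06-2X/6-311+G(d,p)//B3LYP-D3(BJ)/def2-SVP raises the barrier, counted from the separated molecules, by 4.6 kcal/mol; both barriers are in electronic energy in the gas phase.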